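`CC(=O)/[CH:1]=[N+:7](\C)[CH2-:3].C[C:5](C)=[CH2:2]`

Look at C1-C5 and C3-C2, the two bonds to be made in `CC(=O)/[CH:1]=[N+:7](\C)[CH2-:3].C[C:5](C)=[CH2:2]>>CC(=O)[C@H:1]1[N:7](C)[CH2:3][CH2:2][C:5]1(C)C`. As drawn, from left to right, this step is a 1,3-dipolar cycloaddition of an azomethine ylide to an alkene. The ylide is a short open chain with N7 in the middle, drawn with a formal positive charge and carrying a methyl group. On one side of N7 stands C1, joined to it by a double bond and bearing one hydrogen and an acetyl group. On the other side stands C3, a methylene carbon drawn with the formal negative charge. The alkene has two methyl groups on C5, and C2 is its bare methylene end. The new bond C1-C5 joins the carbon with the acetyl group to the carbon with the two methyl groups. The new bond C3-C2 joins the two methylene carbons. The double bond C5-C2 drops to a single bond, and so does the double bond C1-N7. The product is a five-membered ring containing N7, with both formal charges gone, C1 a stereocentre carrying the acetyl group, and C5 a quaternary carbon. One level throughout, B3LYP-D3(BJ)/def2-SVP, gas phase, geometries and harmonic frequencies included; in this class two molecules meet at the saddle point; each barrier is taken from the separated molecules. Vibrations keep half a quantum each even at absolute zero: the zero-point energy; its change on the way to the saddle point goes into the barrier. This step's barrier: 2.2 kcal/mol in electronic energy, 3.6 kcal/mol with zero-point energy; the correction is +1.4 kcal/mol. A median correction of +1.5 kcal/mol comes from 170 counted steps of the class; the range +1.1 kcal/mol to +1.9 kcal/mol covers four of five; the step told here lies inside that range. Once 1.5 kcal/mol was added, the electronic barrier came within the margin, 0.4 kcal/mol, of the barrier with zero-point energy in at least four of five counted steps; estimate a further step likewise. Applied here the rule yields 3.7 kcal/mol, the calculation 3.6 kcal/mol; that leaves 0.1 kcal/mol, which is inside the margin.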